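`[CH:2]#[N+:3][CH2-:9].COC(OC)[CH:8]=[C:4](C)C`

Two bonds have to be made, C2-C8 and C9-C4, and neither is present on the left of the drawn reaction, `[CH:2]#[N+:3][CH2-:9].COC(OC)[CH:8]=[C:4](C)C>>COC(OC)[C@@H:8]1[CH:2]=[N:3][CH2:9][C:4]1(C)C`. C8-C4 drops to a single bond, and C2-N3 from a triple to a double bond, in the same step. As drawn, from left to right, this step is a 1,3-dipolar cycloaddition of a nitrile ylide to an alkene.

Trust nothing that cannot be read off the drawing, so read it atom by atom. C2 carries one hydrogen and is triply bonded to N3. N3 bears the formal positive charge. C9 is a methylene end, bonded to N3, and bears the formal negative charge. That is the first partner, `[CH:2]#[N+:3][CH2-:9]`, three heavy atoms in a row. The second partner, `COC([CH:8]=[C:4](C)C)OC`, has its double bond between C8 and C4. C4 carries two methyl groups. C8 carries one hydrogen and a carbon with two methoxy groups. The labels pair C2 with C8 and C9 with C4. In the product, `COC(OC)[C@@H:8]1[CH:2]=[N:3][CH2:9][C:4]1(C)C`, C4 with its two methyl groups is bonded to C9, and C8 with its methoxy-bearing carbon is bonded to C2. The drawn product has a five-membered ring with one nitrogen in it. The two methoxy groups stand outside that ring.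

What all this costs is a matter for the calculation, and its footing has to be named. For all that comes, the level is B3LYP-D3(BJ)/def2-SVP in the gas phase, the energies are given in electronic energy and a barrier is counted from the complex of the two partners, unless something else is named. Bond orders are Wiberg bond orders in the IAO basis.

C2-C8 and C9-C4 are the pairs to watch at each point. What separates C2 from C8, and C9 from C4, on the way up? Once 26% of the stretch of the path in which the bonds change lies behind, the electronic energy at B3LYP-D3(BJ)/def2-SVP in the gas phase has come to 12.8 kcal/mol above the complex of the two partners; C2-C8 measures 2.45 Å (bond order 0.18), C9-C4 measures 2.58 Å (0.17).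

Where does the transition state lie? 32% of the stretch of the path in which the bonds change lies before the transition state.

How high does it stand? The calculation gives a 13.1 kcal/mol barrier in electronic energy above the complex of the two partners at B3LYP-D3(BJ)/def2-SVP in the gas phase. Beside it stands a 14.3 kcal/mol barrier in electronic energy above the complex of the two partners at ωB97M-V/def2-TZVP//B3LYP-D3(BJ)/def2-SVP in the gas phase.

How much of their change in bond order have the two forming bonds made at that point? At the transition state the two forming bonds stand, on average, at 24% of their change in bond order; under 40% counts as early and over 60% as late, so it is early; the per cent of the stretch measures something else, the place on the way. The path has a single stage.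

The same pairs of atoms, C2 with C8 and C9 with C4, remain the ones to test. What do C2-C8 and C9-C4 measure on the way down? Once 77% of the stretch of the path in which the bonds change lies behind, the electronic energy at B3LYP-D3(BJ)/def2-SVP in the gas phase has come to 19.9 kcal/mol below the complex of the two partners; C2-C8 measures 1.88 Å (bond order 0.80), C9-C4 measures 2.00 Å (0.78).

At 77% of that stretch the path is not yet at its end: the energy there lies 42.0 kcal/mol above the minimum at the product end of the path. Computed, the step has a reaction energy that comes to -61.9 kcal/mol in electronic energy between the minima at the two ends of the path at B3LYP-D3(BJ)/def2-SVP in the gas phase. With the geometries unchanged, a better level, ωB97M-V/def2-TZVP, gives this step a reaction energy of -70.4 kcal/mol.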